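A four-centre rearrangement: that was what the forecaster thought on seeing `NNC[C@@H](O)C=O` go to `C=CO` and `NNC=O`. Let me lay out the structures myself, then follow that reasoning, then take the numbers.

The labelled reaction is `N[NH:3][CH2:9][C@@H:4](O)[CH:5]=O>>O[CH:4]=[CH2:9].N[NH:3][CH:5]=O`. N3 is bonded to C9. C9 is bonded to C4, which carries the hydroxyl group. C4 is bonded to C5, the aldehyde carbon. The bond N3-C5 forms. The bond C4-C5 breaks. The bond C9-N3 breaks. The reacting atoms N3, C9, C4 and C5 make a ring of four atoms at the transition state.

Now the forecast. The forecaster reasoned that a cyclic arrangement of this size would be costly and poorly phased in its orbitals, so it expected a barrier above that of ordinary pericyclic steps. It thought that a nitrogen lone pair attacking a carbonyl carbon would moderate the cost. The forecaster judged the exchange of bonds to be roughly thermoneutral to mildly favourable, so the transition state should sit in the middle of the path. Both breaking bonds were expected to be stretched but still in part intact. The forecaster assumed that the carbonyl carbon would pyramidalise and push C4 away as N3 came in, so the carbon-carbon bond should be the longer of the two.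

On to the calculation. I start with geometry. The carbon-carbon bond begins with C4-C5 measuring 1.52 Å at the reactant end of the path. The optimised saddle point has C4-C5 measuring 1.87 Å at the transition state. The forecast of 2.10 Å for C4-C5 was 0.23 Å too long.

Next, the carbon-nitrogen bond that goes. It starts with C9-N3 measuring 1.45 Å at the reactant end of the path, and the saddle point shows C9-N3 measuring 2.09 Å at the transition state. For this distance, the forecast of 2.00 Å for C9-N3 was 0.09 Å too short, which counts as a hit. The guess that the carbon-carbon bond would be the longer of the two breaking bonds does not hold.

The new bond is there too, with N3-C5 measuring 1.54 Å.

How far has each bond come? A word on definitions: the charges are IAO charges and the bond orders are of Wiberg's kind, in the IAO basis, at B3LYP-D3(BJ)/def2-SVP. Then I go bond by bond. N3-C5 has made 65% of its change in bond order at the transition state. C4-C5 has made 47% of its change in bond order. C9-N3 has made 63% of its change in bond order. Averaged, the three forming and breaking bonds have made 58% of their change in bond order on average. On where the saddle point lies, the blind forecast that the transition state would be central holds: this is a central transition state.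

Now the energies. The convention: what follows is electronic energy at ωB97M-V/def2-TZVP on geometries from B3LYP-D3(BJ)/def2-SVP in the gas phase wherever nothing else is named, with each barrier counted from the minimum at the reactant end of the path. Across the step I find a -4.6 kcal/mol reaction energy in electronic energy between the minima at the two ends of the path at ωB97M-V/def2-TZVP//B3LYP-D3(BJ)/def2-SVP in the gas phase. The climb comes out as a 62.0 kcal/mol barrier in electronic energy above the minimum at the reactant end of the path at ωB97M-V/def2-TZVP//B3LYP-D3(BJ)/def2-SVP in the gas phase. As to that height, the blind forecast of 50.0 kcal/mol for the barrier in electronic energy above the minimum at the reactant end of the path at ωB97M-V/def2-TZVP//B3LYP-D3(BJ)/def2-SVP in the gas phase was 12.0 kcal/mol too low.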